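`C[CH2:9][S:5][S@:6](C1OCCO1)=[O:8]`

Let me see what has to change. H9-O8 has to form, H9-C9 has to break and S5-S6 has to break. That makes one bond formed and two bonds broken. I write the step out: `C[CH2:9][S:5][S@:6](C1OCCO1)=[O:8]>>C[CH:9]=[S:5].C1COC([S:6][OH:8])O1`.

On the left, C9 carries a methyl group, H9 and S5. S5 is bonded to S6, and S6 carries O8 and a ring carbon. That ring has five atoms, two of them oxygen, and its bonds stay as drawn. So H9 has to pass from C9 to O8. On the right, C9 and S5 leave as one molecule, and C9-S5 rises to a double bond. The other molecule holds the ring, S6 and O8; S6-O8 drops to a single bond, and O8 now carries the former H9. I count the atoms in play: H9, C9, S5, S6 and O8. That is five atoms, and one molecule has become two.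

As drawn, from left to right, this step is a syn elimination of a thiosulfinate over five centres, giving a thiocarbonyl compound and a sulfenic acid.

Now I fix my ground. The saddle point and the minima on both sides were optimised at B3LYP-D3(BJ)/def2-SVP in the gas phase. Every other level here is a single point on those structures. I have three questions. How high is the saddle point above the reactant? What does each other level give for this same saddle point? How far does each of those barriers stand from the barrier at the level of the geometry?

Here the level is B3LYP-D3(BJ)/def2-SVP in the gas phase, energies are told in electronic energy and a barrier is measured from the reactant at its lowest located minimum, save where something else is named. I start with the climb, which comes out as a 19.0 kcal/mol barrier above the reactant at its lowest located minimum, in electronic energy at B3LYP-D3(BJ)/def2-SVP in the gas phase. I go through the other levels name by name. The first single point brings a 22.7 kcal/mol barrier above the reactant at its lowest located minimum, in electronic energy at B3LYP/6-31G(d)//B3LYP-D3(BJ)/def2-SVP in the gas phase. Next on my list stands a 26.8 kcal/mol barrier above the reactant at its lowest located minimum, in electronic energy at B3LYP-D3(BJ)/def2-TZVP//B3LYP-D3(BJ)/def2-SVP in the gas phase. The third single point yields a 22.2 kcal/mol barrier above the reactant at its lowest located minimum, in electronic energy at ωB97X-D/def2-SVP//B3LYP-D3(BJ)/def2-SVP in the gas phase.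

Now the two ends of the step, with the two molecules on the right set against the reactant on the left. I keep the same order of names. My starting figure is a reaction energy of 17.2 kcal/mol between the separate, relaxed molecules of the two sides, in electronic energy at B3LYP-D3(BJ)/def2-SVP in the gas phase. The first single point brings a reaction energy of 11.4 kcal/mol between the separate, relaxed molecules of the two sides, in electronic energy at B3LYP/6-31G(d)//B3LYP-D3(BJ)/def2-SVP in the gas phase. Next stands a reaction energy of 22.3 kcal/mol between the separate, relaxed molecules of the two sides, in electronic energy at B3LYP-D3(BJ)/def2-TZVP//B3LYP-D3(BJ)/def2-SVP in the gas phase. The third single point yields a reaction energy of 13.4 kcal/mol between the separate, relaxed molecules of the two sides, in electronic energy at ωB97X-D/def2-SVP//B3LYP-D3(BJ)/def2-SVP in the gas phase.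

That leaves my third question, and I go back to the barriers, one name at a time. With B3LYP-D3(BJ)/def2-SVP as the reference, B3LYP/6-31G(d)//B3LYP-D3(BJ)/def2-SVP gives a barrier, counted from the reactant at its lowest located minimum, that is 3.7 kcal/mol higher, in electronic energy in the gas phase. For the next name, with B3LYP-D3(BJ)/def2-SVP as the reference, B3LYP-D3(BJ)/def2-TZVP//B3LYP-D3(BJ)/def2-SVP gives a barrier, counted from the reactant at its lowest located minimum, that is 7.8 kcal/mol higher, in electronic energy in the gas phase. And for the third name, with B3LYP-D3(BJ)/def2-SVP as the reference, ωB97X-D/def2-SVP//B3LYP-D3(BJ)/def2-SVP gives a barrier, counted from the reactant at its lowest located minimum, that is 3.2 kcal/mol higher, in electronic energy in the gas phase.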